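Let us put both molecules on the board: partner A is `[O-:2]/[S+:5]=[CH:6]/C1CC1`, which bears O2, S5 and C6, and partner B is `[CH:9]#[C:3]CC(=O)OC`, which bears C3 and C9. We begin with their frontier orbitals, and partner A has the HOMO of partner A at -6.6 eV at B3LYP-D3(BJ)/def2-SVP and the LUMO of partner A at -2.0 eV at B3LYP-D3(BJ)/def2-SVP. Partner B has the HOMO of partner B at -7.5 eV at B3LYP-D3(BJ)/def2-SVP and the LUMO of partner B at 0.1 eV at B3LYP-D3(BJ)/def2-SVP. Which filled orbital faces which empty one across the narrower gap? The gap from the HOMO of partner A to the LUMO of partner B at B3LYP-D3(BJ)/def2-SVP, 6.6 eV, is larger than the gap from the HOMO of partner B to the LUMO of partner A at B3LYP-D3(BJ)/def2-SVP, 5.5 eV.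

Now the whole step as we draw it: `C1CC1/[CH:6]=[S+:5]/[O-:2].COC(=O)C[C:3]#[CH:9]>>COC(=O)C[C:3]1=[CH:9][O:2][S:5][C@@H:6]1C1CC1`. As drawn, from left to right, this step is a 1,3-dipolar cycloaddition of a sulfine (a thiocarbonyl oxide) to an alkyne. This sulfine has two forms, and this step starts from the one with the larger group on carbon across from the oxygen; its barrier and reaction energy count from that form alone.

Let us read the structures slowly. On the left, S5 stands between C6 and O2, with a formal plus charge on S5 and a formal minus charge on O2. C6 carries a hydrogen and the cyclopropyl group. In partner B, C3 and C9 share the triple bond; C9 carries a hydrogen, and C3 carries a methylene linked to the methyl ester group. On the right, C6-C3 and O2-C9 are new bonds, so a ring closes with five atoms: C3, C9, O2, S5 and C6. C6-S5 drops to a single bond, and C3-C9 ends as a double bond. The drawing leaves us with open questions. How long are the new bonds at the saddle point? Does either of them run ahead of the other? Where does the saddle point lie between the two ends?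

By bond order is meant the Wiberg bond order in the IAO basis, by charge the IAO charge, at B3LYP-D3(BJ)/def2-SVP. The optimised saddle point has lengths of 2.31 Å for C6-C3 and 2.06 Å for O2-C9 at the transition state. In the finished ring we find C6-C3 at 1.52 Å at the product end of the path and O2-C9 at 1.35 Å. How far has each new bond come? The bond order of C6-C3 at the transition state, 0.31, and that of O2-C9, 0.34, are about the same. Counted along the path, C6-C3 stands at 31% of its change in bond order at the transition state, and O2-C9 stands at 30% of its change in bond order. At the transition state, C6-C3 and O2-C9 are about equally far along, and the calculation has a synchronicity of 0.98 at the transition state. Around the ring, the remaining bonds show a bond order of 1.33 for C6-S5 at the transition state, a bond order of 2.48 for C3-C9 and a bond order of 1.13 for O2-S5. Where between the ends are we? This is an early transition state, and the path has a single stage.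

Now we need energies, and we agree on one convention: unless something else is named, an energy here is a free energy (harmonic, 1 M) at ωB97M-V/def2-TZVP on geometries from B3LYP-D3(BJ)/def2-SVP in the gas phase and a barrier is counted from the separated molecules. How high is the climb? The calculation gives a barrier of 33.5 kcal/mol at ωB97M-V/def2-TZVP//B3LYP-D3(BJ)/def2-SVP in the gas phase, in free energy (harmonic, 1 M), above the separated molecules. What does it cost each partner to bend into shape? The electronic distortion energy of partner A at B3LYP-D3(BJ)/def2-SVP in the gas phase, 12.3 kcal/mol, and that of partner B, 11.5 kcal/mol, are about the same. What do the two bent partners win back from each other? The 12.3 kcal/mol of electronic energy to distort partner A, the 11.5 kcal/mol of electronic energy to distort partner B and the electronic interaction energy of -13.9 kcal/mol between them add up to the barrier of 9.9 kcal/mol in electronic energy above the separated molecules at B3LYP-D3(BJ)/def2-SVP in the gas phase. Where does the step end? The five-membered ring stands at a reaction energy of -37.8 kcal/mol at ωB97M-V/def2-TZVP//B3LYP-D3(BJ)/def2-SVP in the gas phase, in free energy (harmonic, 1 M), between the separate, relaxed molecules of the two sides.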